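I start with what the two paths share. Both begin from the same pair of molecules, the nitrone `C/[N+:1]([O-:6])=[CH:3]/c1cccc(C#N)c1` and the alkyne `c1coc([C:2]#[CH:4])n1`. I read the nitrone atom by atom. N1 carries a methyl group and a formal plus charge. O6 carries a formal minus charge. C3 is double-bonded to N1 and carries one hydrogen and a benzene ring with a cyano group. Now the alkyne. C2 is bonded to C4 and to the oxazole ring. C4 carries the one hydrogen.

The common plan is clear to me. O6 bonds to one alkyne carbon and C3 bonds to the other. Two bonds form on either path. A ring of five atoms closes, holding N1, O6, C3, C2 and C4. C3-N1 drops to a single bond. C2-C4 goes from triple to double.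

Now the fork. There are two ways to pair the ends, and I write out both. The first path, as drawn: `C/[N+:1]([O-:6])=[CH:3]/c1cccc(C#N)c1.c1coc([C:2]#[CH:4])n1>>C[N:1]1[O:6][C:2](c2ncco2)=[CH:4][C@@H:3]1c1cccc(C#N)c1`. Here C3-C4 forms and O6-C2 forms. In this product, C2 holds the oxazole ring and is bonded to O6.

The second path, as drawn: `C/[N+:1]([O-:6])=[CH:3]/c1cccc(C#N)c1.c1coc([C:2]#[CH:4])n1>>C[N:1]1[O:6][CH:4]=[C:2](c2ncco2)[C@@H:3]1c1cccc(C#N)c1`. Here C3-C2 forms and O6-C4 forms. In this product, C2 holds the oxazole ring and is bonded to C3, while C4 is bonded to O6. The two products have the same atoms and differ only in the place of the oxazole ring on the new ring.

I set down my questions. What do the two saddle points look like? How high is each barrier? What differs between the transition states, and what stays alike? I also want to compare the two products.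

One convention comes in before I go on: bond orders are Wiberg bond orders in the IAO basis and charges are IAO charges, at B3LYP-D3(BJ)/def2-SVP.

I take the first path. The saddle point shows lengths of 2.09 Å for C3-C4 and 2.18 Å for O6-C2 at the transition state of the substituted carbon at oxygen path. The reacting atoms form a ring of five atoms there.

I move to the second path. The optimised structure has lengths of 2.25 Å for C3-C2 and 2.00 Å for O6-C4 at the transition state of the substituted carbon at carbon path. Its reacting atoms also form a ring of five atoms.

Next I need the heights, and both paths start from one common zero. What follows is electronic energy at ωB97M-V/def2-TZVP on geometries from B3LYP-D3(BJ)/def2-SVP in the gas phase, with each barrier counted from the separated molecules, wherever nothing else is named. Setting the two barriers side by side, going from the substituted carbon at oxygen path to the substituted carbon at carbon path lowers the barrier in electronic energy above the separated molecules at ωB97M-V/def2-TZVP//B3LYP-D3(BJ)/def2-SVP in the gas phase by 5.1 kcal/mol, from 13.8 kcal/mol to 8.7 kcal/mol. I write down the outcome: the substituted carbon at carbon path is favoured over the substituted carbon at oxygen path, of the paths computed.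

What sets the two transition states apart? I begin with the nitrone atoms that are making bonds. The two paths are about the same in the charge on C3 and the charge on O6, all at the transition state. I turn to the alkyne carbons. The first path carries C4 with a charge of -0.21 e at the transition state of the substituted carbon at oxygen path, beside C2 with a charge of 0.00 e. The second path carries C2 with a charge of -0.13 e at the transition state of the substituted carbon at carbon path, beside C4 with a charge of -0.11 e.

Where do the saddle points lie along their paths? The transition state is early in both paths. How do the two new bonds of the second path compare in progress? At the transition state of the substituted carbon at carbon path, O6-C4 and C3-C2 are about equally far along.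

Now the two products, each relaxed on its own. The reaction energy in electronic energy between the separate, relaxed molecules of the two sides at ωB97M-V/def2-TZVP//B3LYP-D3(BJ)/def2-SVP in the gas phase on the substituted carbon at oxygen path, -48.4 kcal/mol, is higher than that on the substituted carbon at carbon path, -54.1 kcal/mol.

How much does the gap hang on the level? The barrier in electronic energy above the separated molecules at B3LYP-D3(BJ)/def2-SVP in the gas phase on the substituted carbon at carbon path, 4.4 kcal/mol, is lower than that on the substituted carbon at oxygen path, 9.6 kcal/mol.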